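`C=CC[N+:9](=[CH2:8])[O-:5].c1ccc([C:3]#[CH:4])nc1>>C=CC[N:9]1[CH2:8][C:3](c2ccccn2)=[CH:4][O:5]1`

`C=CC[N+:9](=[CH2:8])[O-:5].C[C:3]#[CH:4]>>C=CC[N:9]1[CH2:8][C:3](C)=[CH:4][O:5]1`

One class holds both reactions shown: taken from left to right as drawn, either one is a 1,3-dipolar cycloaddition of a nitrone to an alkyne.

Both reactions have the same nitrone on the left-hand side: N9 carries an allyl group, a double bond to the methylene carbon C8 and a single bond to O5, with a formal positive charge on N9 and a formal negative charge on O5. Beside it stands a terminal alkyne, whose triple bond joins C3 to C4 and whose C4 bears a hydrogen. The right-hand side of each reaction is one neutral molecule with a five-membered ring, which runs through N9, C8, C3, C4 and O5. Two bonds are new on that side, C8-C3 and O5-C4, and they join the two molecules of the left-hand side. C8-N9 drops to a single bond, C3-C4 drops to a double bond, and the formal charges on N9 and O5 are gone. The members differ in one group, which stands on C3: the 2-pyridyl member has a 2-pyridyl group there, the methyl member a methyl group. On the left-hand side this group sits on an alkyne carbon, on the right-hand side on a ring carbon between C8 and C4; on both sides it is bonded directly to an atom whose bonds change.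

Right-hand side less left-hand side, taken between the separate, relaxed molecules of the two sides: that is either member's reaction energy; the same structures, optimised at B3LYP-D3(BJ)/def2-SVP, are used for both kinds of energy, and the harmonic frequencies come from that level; the four reaction energies are computed at B3LYP-D3(BJ)/def2-SVP for the gas phase; lower means further towards the negative; at 1.0 kcal/mol or less apart, two reaction energies are too close to call; a molecule's zero-point-corrected energy takes in, beside the electronic energy, the energy that its harmonic vibrations keep at absolute zero. The reaction energies in electronic energy are -55.6 kcal/mol (the 2-pyridyl member) and -49.0 kcal/mol (the methyl member), so that the 2-pyridyl member lies 6.6 kcal/mol lower. In the zero-point-corrected energy the 2-pyridyl member shows a reaction energy of -51.5 kcal/mol, the methyl member one of -44.6 kcal/mol; the two differ by 6.9 kcal/mol, with the 2-pyridyl member the lower. Run the methyl member's reaction forwards and the 2-pyridyl member's backwards, on paper: the energy of that exchange is the methyl member's reaction energy less the 2-pyridyl member's. On going from electronic energy to the zero-point-corrected energy the reaction energy of the 2-pyridyl member shifts by +4.1 kcal/mol, the one of the methyl member by +4.4 kcal/mol; the difference was +6.6 kcal/mol and becomes +6.9 kcal/mol: a change of 0.3 kcal/mol. Within the class (301 counted pairs from 307 reactions), by size, reaction energies shift by 4.0 kcal/mol in the median and differences change by 0.2 kcal/mol; eight in ten differences change by no more than 0.4 kcal/mol; 193 pairs can be ranked in electronic energy, and in the zero-point-corrected energy the ranking is unchanged in 187, reversed in none and lost, as too close, in 6; that count includes this pair. Given a further pair from this class, the difference in electronic energy serves as the estimate in the zero-point-corrected energy, to within 0.4 kcal/mol eight times out of ten; of the 193 ranked pairs the ranking survives in 187; the 0.2 kcal/mol of a difference compares with 4.0 kcal/mol for a reaction energy on its own: at least double; what is measured is the change of the kind of energy, not the error of the harmonic treatment. This pair: a change of 0.3 kcal/mol in the difference, within the 0.4 kcal/mol that covers eight pairs in ten; and the 2-pyridyl member keeps the lower reaction energy from electronic energy to the zero-point-corrected energy.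

How often such an estimate holds was counted on some computed cases of the class; for further cases it may hold less often.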